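`C[Si](C)(C)[N:3]=[N+:9]=[N-:4].COC[C:2]#[CH:1]>>COC[c:2]1[n:4][n:9][n:3]([Si](C)(C)C)[cH:1]1` is the trimethylsilyl member, and `FC(F)(F)c1ccc([N:3]=[N+:9]=[N-:4])cc1.COC[C:2]#[CH:1]>>COC[c:2]1[n:4][n:9][n:3](-c2ccc(C(F)(F)F)cc2)[cH:1]1` is the 4-(trifluoromethyl)phenyl member. Each of the two reactions drawn here, read from left to right, is a 1,3-dipolar cycloaddition of an azide to an alkyne.

Both reactions start from the same alkyne, methyl propargyl ether, and both azides have the same chain of three nitrogens. The terminal alkyne carbon, C1, carries a hydrogen; the internal carbon, C2, carries the methoxymethyl group. In the azide, N3 bears the substituent, N9 is the central atom with a formal positive charge, and N4 is the terminal atom with a formal negative charge. The same two bonds form in each member: N3-C1 and N4-C2. As drawn, no bond breaks: the three nitrogens remain linked in a chain, and C1-C2, drawn as a triple bond in the alkyne, is a ring bond in the product. The one group that differs stands on N3, an atom that takes up a new bond. In the trimethylsilyl member, N3 is attached directly to silicon, which carries three methyl groups. In the 4-(trifluoromethyl)phenyl member, N3 is attached to a carbon of a benzene ring, and the trifluoromethyl group stands para to that carbon. Each product is a five-membered triazole ring with N3, N9, N4, C2 and C1 in that order around it. There, C2 bears the methoxymethyl group, C1 bears the hydrogen, and N3 bears the trimethylsilyl or the 4-(trifluoromethyl)phenyl group.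

No lower barrier is named where the two lie within 1.0 kcal/mol; each structure is optimised at B3LYP-D3(BJ)/def2-SVP, and the harmonic frequencies are computed on it at the same level; the zero of both barriers is the separated molecules; the numbers compared are barriers at B3LYP-D3(BJ)/def2-SVP in the gas phase; 298.15 K and 1 atm, ideal gas, are the conditions of the free energies; from two separated molecules a barrier in free energy also counts the free motion that is lost when the two move as one at the saddle point, which the electronic energy leaves out. In electronic energy the barrier is 15.0 kcal/mol for the trimethylsilyl member and 12.6 kcal/mol for the 4-(trifluoromethyl)phenyl member; the gap is 2.4 kcal/mol, and the lower barrier is the 4-(trifluoromethyl)phenyl member's. The trimethylsilyl member comes to a barrier of 27.7 kcal/mol in free energy, the 4-(trifluoromethyl)phenyl member to one of 24.7 kcal/mol, a gap of 3.0 kcal/mol with the 4-(trifluoromethyl)phenyl member as the lower. Between electronic energy and free energy the two barriers move by +12.7 kcal/mol (the trimethylsilyl member) and +12.1 kcal/mol (the 4-(trifluoromethyl)phenyl member); the gap between the two, counted as the 4-(trifluoromethyl)phenyl member's barrier less the trimethylsilyl member's, changes from -2.4 kcal/mol to -3.0 kcal/mol, by 0.6 kcal/mol. With 420 pairs of 327 reactions of this class counted, a single barrier moves by a median of 12.5 kcal/mol, the gap of a pair by a median of 0.5 kcal/mol, signs left aside; eight of ten gaps keep within 1.0 kcal/mol; where the gap is called in electronic energy, in 226 pairs, the order holds in free energy in 165, turns in 3 and is too close to call in 58; this pair is one of those counted. If a further pair of this class is in question, carry the gap over from electronic energy to free energy unchanged and allow 1.0 kcal/mol, which covers eight cases of ten; a single barrier is another matter: its median move, 12.5 kcal/mol, is at least twice the gap's, 0.5 kcal/mol; the 1.0 kcal/mol comes from the spread of the gaps' moves and holds nothing of the error of the harmonic treatment. With 0.6 kcal/mol, the move of this pair's gap lies within the 1.0 kcal/mol that eight of ten keep; the order of the two holds, with the 4-(trifluoromethyl)phenyl member the lower in electronic energy as in free energy.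

How often such an estimate holds was counted on some computed cases of the class; for further cases it may hold less often.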